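`[Cl:1][C:5][Cl:3].C[Si](C)(C)[C:4]#[CH:6]`

The forecaster thought of C5 as an electrophile the moment it saw the two structures. The step drawn here, read from left to right, is an addition of a singlet carbene to an alkyne (a cyclopropene forms). Partner A is `[Cl:1][C:5][Cl:3]`, which bears Cl1, Cl3 and C5, and partner B is `[CH:6]#[C:4][Si](C)(C)C`, which bears C4 and C6.

Reading the drawing for my own notes: C5 carries Cl1 and Cl3, C4 carries the trimethylsilyl group, and C6 is the terminal carbon with its hydrogen. Two new bonds have to form, C5-C6 and C5-C4. C4 and C6 are joined by a triple bond on the left of the arrow and by a double bond on the right. Both chlorines stand on C5 on both sides of the arrow. The product is drawn with a three-membered ring.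

The forecaster reasoned that the empty orbital of partner A should draw density out of the triple bond. It expected the filled lone pair of partner A to give some back. The forecaster pictured an approach leaning toward one carbon of the triple bond. The two new bonds should then differ in length at the transition state. The forecaster took the silyl group to ease positive character on C4, a premise that is probably mistaken, since silicon does this mainly at the β carbon, here C6. From that premise the forecaster argued that the silyl group would steer the attack toward C6. So C5-C6 should be the shorter contact at the transition state and C5-C4 the longer one, with the silyl-bearing carbon lagging.

The forecaster thought two things would push the barrier up. An alkyne should hold its electrons more tightly than an alkene, and building the three-membered ring should cost energy. The forecaster judged that a very reactive singlet carbene and a strongly exothermic step would hold the barrier in check. It guessed a single figure for that barrier, counted from the separated molecules.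

The forecaster concluded that so exothermic a step should reach its transition state early. The new bonds should still be long there, and the alkyne should be only slightly bent. The chlorines on C5 should stay close to their arrangement in the free carbene.

Now the calculation, beginning with the shape of the path. Along the path the bonds change in one stage. The saddle point has C5-C6 at 2.51 Å at the transition state, and the forecast of 2.25 Å for C5-C6 came out 0.26 Å too short. The other contact comes in with C5-C4 at 2.02 Å; the forecast of 2.55 Å for C5-C4 came out 0.53 Å too long. For scale, the finished ring carries C5-C6 at 1.44 Å at the product end of the path and C5-C4 at 1.48 Å.

Next, what the step costs and what it releases. What follows is electronic energy at B3LYP-D3(BJ)/def2-TZVP on geometries from B3LYP-D3(BJ)/def2-SVP in the gas phase wherever nothing else is named, with each barrier counted from the separated molecules. Across the whole step the calculation has a -61.2 kcal/mol reaction energy in electronic energy between the separate, relaxed molecules of the two sides at B3LYP-D3(BJ)/def2-TZVP//B3LYP-D3(BJ)/def2-SVP in the gas phase. A second level is on hand, with a barrier in electronic energy above the separated molecules at ωB97M-V/def2-TZVP//B3LYP-D3(BJ)/def2-SVP in the gas phase that comes to 3.8 kcal/mol. Starting at the complex of the two partners, the path shows a barrier in electronic energy above the complex of the two partners at B3LYP-D3(BJ)/def2-TZVP//B3LYP-D3(BJ)/def2-SVP in the gas phase that comes to 4.5 kcal/mol. Starting at the separated molecules, the home level gives a barrier in electronic energy above the separated molecules at B3LYP-D3(BJ)/def2-TZVP//B3LYP-D3(BJ)/def2-SVP in the gas phase that comes to 0.4 kcal/mol. The blind forecast of 6.0 kcal/mol for the barrier in electronic energy above the separated molecules at B3LYP-D3(BJ)/def2-TZVP//B3LYP-D3(BJ)/def2-SVP in the gas phase came out 5.6 kcal/mol too high.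

What do the two partners pay to reach the saddle-point geometry? The electronic distortion energy of partner A at B3LYP-D3(BJ)/def2-SVP in the gas phase, 0.7 kcal/mol, is smaller than that of partner B, 2.2 kcal/mol. The other term to note down is an electronic interaction energy of -5.1 kcal/mol between the two distorted partners at the transition state at B3LYP-D3(BJ)/def2-SVP in the gas phase.

How does charge move between the partners? The bond orders are of Wiberg's kind, in the IAO basis and the charges are IAO charges, at B3LYP-D3(BJ)/def2-SVP. Partner A has taken up 0.18 e of charge at the transition state, and partner B has given up 0.18 e of charge at the transition state.

The final question is how far the bonds have come at the saddle point. The two contacts carry a C5-C6 bond order of 0.35 at the transition state and a C5-C4 bond order of 0.39. The bond between the alkyne carbons stands at a C6-C4 bond order of 2.52. On the chlorine side the calculation has a Cl1-C5 bond order of 1.15 and a C5-Cl3 bond order of 1.15. C5-C6 stands at 31% of its change in bond order, and C5-C4 stands at 38% of its change in bond order. On average the two forming bonds stand at 34% of their change in bond order. On the look of the saddle point, the blind forecast that the transition state would be early holds: this is an early transition state.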